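We start with what is drawn on the board. In `C[CH:4]=[C:8]=O`, C4 carries a methyl group and a hydrogen and is double-bonded to C8, which holds an oxygen. In `C[C:7](F)=[C:6]=O`, C7 carries a methyl group and a fluorine and is double-bonded to C6, which holds the other oxygen. We see C4-C6 and C8-C7 as the new bonds, while C4-C8 and C7-C6 each drop to a single bond. The product ring has four carbon atoms, with its two carbonyl groups across from each other. The step drawn here, read from left to right, is a [2+2] cycloaddition of two ketenes to a cyclobutane-1,3-dione.

The forecaster reasoned that the cumulated double bonds were weak and polarized. It expected their conversion into two carbon-carbon single bonds to be strongly favorable. The forecaster expected a cost from the small ring and from the fully substituted C7. It thought the fluorine would make C7 a poorer nucleophile toward C8. The forecaster concluded that the step should stay clearly downhill but release less than for unsubstituted ketenes. For the barrier, the forecaster pictured a twisted approach with the two ketenes meeting roughly perpendicular to one another. It expected the groups on C7 to add repulsion and the barrier to lie a little above that of a bare pair of ketenes.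

For the energies on our board, barriers are counted from the separated molecules; unless something else is named they are given in electronic energy, in the gas phase, at ωB97M-V/def2-TZVP//B3LYP-D3(BJ)/def2-SVP. In the calculation the saddle point stands at a barrier of 6.3 kcal/mol in electronic energy above the separated molecules at ωB97M-V/def2-TZVP//B3LYP-D3(BJ)/def2-SVP in the gas phase. On this height, the blind forecast of 31.0 kcal/mol for the barrier in electronic energy above the separated molecules at ωB97M-V/def2-TZVP//B3LYP-D3(BJ)/def2-SVP in the gas phase was 24.7 kcal/mol too high. Between the two ends of the step we find a reaction energy in electronic energy between the separate, relaxed molecules of the two sides at ωB97M-V/def2-TZVP//B3LYP-D3(BJ)/def2-SVP in the gas phase that comes to -38.8 kcal/mol. The blind forecast of -23.0 kcal/mol for the reaction energy in electronic energy between the separate, relaxed molecules of the two sides at ωB97M-V/def2-TZVP//B3LYP-D3(BJ)/def2-SVP in the gas phase was 15.8 kcal/mol too high.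

Now we stay with the same saddle point and change the kind of energy. Zero-point energy is the energy that the vibrations of a molecule keep even in their lowest state. With that term we write a barrier of 8.1 kcal/mol in electronic energy with zero-point energy above the separated molecules at ωB97M-V/def2-TZVP//B3LYP-D3(BJ)/def2-SVP in the gas phase. Enthalpy comes next, with a barrier of 7.1 kcal/mol in enthalpy above the separated molecules at ωB97M-V/def2-TZVP//B3LYP-D3(BJ)/def2-SVP in the gas phase. The harmonic treatment brings us to a barrier of 21.2 kcal/mol in free energy (harmonic, 1 atm) above the separated molecules at ωB97M-V/def2-TZVP//B3LYP-D3(BJ)/def2-SVP in the gas phase. Treating the low modes after Grimme, we write a barrier of 21.4 kcal/mol in free energy (low modes after Grimme, 1 atm) above the separated molecules at ωB97M-V/def2-TZVP//B3LYP-D3(BJ)/def2-SVP in the gas phase. The standard state is the remaining choice, and with it we have a barrier of 19.3 kcal/mol in free energy (harmonic, 1 M) above the separated molecules at ωB97M-V/def2-TZVP//B3LYP-D3(BJ)/def2-SVP in the gas phase. Keeping that standard state and the Grimme treatment, we arrive at a barrier of 19.5 kcal/mol in free energy (low modes after Grimme, 1 M) above the separated molecules at ωB97M-V/def2-TZVP//B3LYP-D3(BJ)/def2-SVP in the gas phase.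

So far our zero has been the separated molecules. Now we move that zero. Next on the board we write a barrier of 9.9 kcal/mol in electronic energy above the complex of the two partners at ωB97M-V/def2-TZVP//B3LYP-D3(BJ)/def2-SVP in the gas phase. The same zero carries a barrier of 12.9 kcal/mol in free energy (low modes after Grimme, 1 M) above the complex of the two partners at ωB97M-V/def2-TZVP//B3LYP-D3(BJ)/def2-SVP in the gas phase. Counted from the complex of the two partners the barrier in electronic energy at B3LYP-D3(BJ)/def2-SVP in the gas phase is 6.1 kcal/mol higher than counted from the separated molecules. Keep basis-set superposition in mind: with a double-zeta basis, partners that sit close use each other's basis functions, so the complex and the saddle point both come out a few kcal/mol too low relative to the separated molecules.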